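`Brc1ccc(-[c:8]2[n:2][n:9][cH:7][n:5][n:4]2)cc1.CO[C:1]#[CH:10]>>CO[C:1]1=[CH:10][C@:8]2(c3ccc(Br)cc3)[N:2]=[N:9][C@H:7]1[N:5]=[N:4]2`

`Br[c:8]1[n:2][n:9][cH:7][n:5][n:4]1.CO[C:1]#[CH:10]>>CO[C:1]1=[CH:10][C@:8]2(Br)[N:2]=[N:9][C@H:7]1[N:5]=[N:4]2`

The two reactions drawn here belong to one class: read from left to right, each is a Diels-Alder reaction of an azine with an alkyne.

The 4-bromophenyl member and the bromo member share one partner, methoxyacetylene, a terminal alkyne whose carbon C1 bears the methoxy group and whose carbon C10 bears a hydrogen. They also share the core of the other partner: a tetrazine, a six-membered ring running C8, N2, N9, C7, N5, N4, with a hydrogen on C7. Two bonds form in each reaction: C8-C10 and C7-C1. The alkyne spans the ring between C8 and C7, the two carbons that face each other across it. No bond breaks as drawn. Within the ring, C8-N4, C8-N2, N5-C7 and N9-C7 each drop to a single bond, while N4-N5 and N2-N9 each rise to a double bond. In the alkyne, C10-C1 drops to a double bond. The one changed group stands on C8, an atom that gains a bond: the bromo member carries a bromine atom there, and the 4-bromophenyl member carries a benzene ring joined to C8 through one carbon, with bromine on the ring carbon opposite. Each product is a bridged bicycle with C7 and C8 as bridgeheads, joined by three bridges of two atoms each: N2-N9, N4-N5 and C10-C1. The methoxy group remains on C1, next to C7, and the changed group remains on C8, now a carbon with four single bonds.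

The numbers compared are electronic energies at B3LYP-D3(BJ)/def2-SVP; no structure is optimised anew in the solvent model: the geometries are the gas-phase ones; a barrier means, for both members, the height above the separated molecules; at 1.0 kcal/mol or less a gap counts as too close to call.

For the 4-bromophenyl member the barrier in the gas phase is 14.1 kcal/mol, for the bromo member it is 12.3 kcal/mol; between the two lies a gap of 1.8 kcal/mol, the bromo member being the lower.

In a conductor-like polarizable continuum model of acetonitrile the calculation gives 14.7 kcal/mol for the 4-bromophenyl member and 13.8 kcal/mol for the bromo member, a gap of 0.9 kcal/mol: too close to call.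

Set against the gas phase, the conductor-like model of acetonitrile moves the 4-bromophenyl member's barrier by +0.6 kcal/mol and the bromo member's by +1.5 kcal/mol; the gap, the bromo member's barrier less the 4-bromophenyl member's, goes from -1.8 kcal/mol to -0.9 kcal/mol: a move of 0.9 kcal/mol.

Among 100 counted pairs that 84 reactions of the class form, a single barrier moves by a median of 0.3 kcal/mol, the gap of a pair by a median of 0.4 kcal/mol, signs left aside; eight of ten gaps stay within 0.9 kcal/mol; of the 46 pairs with a called gap in the gas phase the order is the same in the conductor-like model of acetonitrile for 33, the other way round for 1 and too close to call for 12; the class's count takes in this pair too.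

Turning to a further pair of the class, the gap in the gas phase stands for the gap in the conductor-like model of acetonitrile, give or take 0.9 kcal/mol in eight cases of ten; a single barrier moves no further here than a gap: 0.3 kcal/mol in the median against 0.4 kcal/mol; the 0.9 kcal/mol comes from the spread of the gaps' moves and says nothing of the error of the continuum model.

With 0.9 kcal/mol, the move of this pair's gap lies within the allowance of 0.9 kcal/mol; the order of the two is called in the gas phase and too close to call in the conductor-like model of acetonitrile.

How often such an estimate holds was counted on some computed cases of the class; for further cases it may hold less often.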